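The methoxy member: `COC[N:5]=[N+:3]=[N-:6].CO[C:7](C)=[CH2:1]>>COC[N:5]1[N:3]=[N:6][CH2:1][C@:7]1(C)OC`. The formyl member: `COC[N:5]=[N+:3]=[N-:6].C[C:7](C=O)=[CH2:1]>>COC[N:5]1[N:3]=[N:6][CH2:1][C@:7]1(C)C=O`. Taken from left to right as drawn, each of the two reactions is a 1,3-dipolar cycloaddition of an azide to an alkene.

Same azide on the left in both: a chain N5, N3, N6 with a methoxymethyl group on N5, a formal positive charge on N3 and a formal negative charge on N6. The alkene partner is built the same way in both: C1 is a bare methylene end, double-bonded to C7, and C7 carries a methyl group and one other group. Right-hand side, both cases: one neutral molecule with a ring of five atoms, running N5, N3, N6, C1, C7. Two bonds form, the same two in both members: N5-C7 and N6-C1. Nothing is cut in two, but two drawn double bonds are gone: C7-C1 drops to a single bond, and N5-N3 drops to a single bond. The formal charges on N3 and N6 are gone as well. The one changed group: the methoxy member has a methoxy group on C7, attached through its oxygen; the formyl member has a formyl group on C7, attached through its carbonyl carbon. On the left-hand side this group stands directly on an alkene carbon, and on the right-hand side directly on the ring carbon bonded to N5: on an atom whose bonds change, at both ends of the reaction.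

A reaction energy is, for both members, the difference between the separate, relaxed molecules of the two sides, left-hand side subtracted from right-hand side; the reaction energies compared are electronic ones, for the gas phase; reactants and products keep the structures optimised at B3LYP-D3(BJ)/def2-SVP, at whichever level their energy is computed; lower means further towards the negative; at 1.0 kcal/mol or less apart, two reaction energies are too close to call. The methoxy member's reaction energy at M06-2X/def2-TZVP amounts to -26.8 kcal/mol, the formyl member's to -24.9 kcal/mol; the difference comes to 1.9 kcal/mol, and the lower value belongs to the methoxy member. The reaction energies at ωB97M-V/def2-TZVP are -30.2 kcal/mol (the methoxy member) and -28.1 kcal/mol (the formyl member); the methoxy member's reaction energy is the lower of the two, by 2.1 kcal/mol. The formyl member's reaction energy less the methoxy member's equals the energy of an exchange on paper, in which the formyl member's reaction runs forwards and the methoxy member's backwards. Between M06-2X/def2-TZVP and ωB97M-V/def2-TZVP the shifts in reaction energy are -3.4 kcal/mol for the methoxy member, -3.2 kcal/mol for the formyl member; the difference reads +1.9 kcal/mol at M06-2X/def2-TZVP and +2.1 kcal/mol at ωB97M-V/def2-TZVP and so changes by 0.2 kcal/mol. In this class, where 837 pairs of 758 reactions are counted, one reaction energy shifts by 3.3 kcal/mol and a pair's difference by 0.2 kcal/mol (median sizes); in eight pairs out of ten the difference changes by 0.4 kcal/mol at most; for the 538 pairs that can be ranked at M06-2X/def2-TZVP, the ranking at ωB97M-V/def2-TZVP is the same in 514, reversed in none and too close to call in 24; the pairs counted for the class include this pair. Looking ahead to the next pair of this class, take the difference at ωB97M-V/def2-TZVP to be its value at M06-2X/def2-TZVP: within 0.4 kcal/mol of that value eight times out of ten; in 514 of the 538 ranked pairs the lower member stays the same; for a single reaction energy the median shift is 3.3 kcal/mol: at least twice a difference's 0.2 kcal/mol; what is measured is the change of level, not the error of either level. The rule, applied to this pair, misses by 0.2 kcal/mol, within the 0.4 kcal/mol allowed; at M06-2X/def2-TZVP as at ωB97M-V/def2-TZVP, the lower reaction energy belongs to the methoxy member.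

How often such an estimate holds was counted on some computed cases of the class; for further cases it may hold less often.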